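Exam question: trace the reaction drawn below from the reactant end of its path to the product end, and state which bonds change, where the transition state lies and how high it stands. The reaction is `CCC(=O)[N-:4][N+:3](C)=[CH2:6].CO[CH:5]=[CH2:2]>>CCC(=O)[N:4]1[N:3](C)[CH2:6][CH2:2][C@@H:5]1OC`. The step drawn here, read from left to right, is a 1,3-dipolar cycloaddition of an azomethine imine to an alkene.

At the reactant end the structures are the two drawn on the left. The azomethine imine is `CCC(=O)[N-:4][N+:3](C)=[CH2:6]`. Its atom N3 carries a methyl group and a formal positive charge, and it is double-bonded to the methylene carbon C6. Its neighbour N4 carries a formal negative charge and the propanoyl group. The alkene is `CO[CH:5]=[CH2:2]`. Its atom C5 carries the methoxy group and is double-bonded to the methylene carbon C2. The drawing joins C6 to C2 and N4 to C5, so two bonds form: C6-C2 and N4-C5. C6-N3 drops to a single bond, and C2-C5 drops to a single bond. The product is `CCC(=O)[N:4]1[N:3](C)[CH2:6][CH2:2][C@@H:5]1OC`. The drawn product holds a five-membered ring with two nitrogen atoms side by side, and the methoxy group stands on a ring carbon bonded to the nitrogen that bears the propanoyl group. The product as drawn carries no formal charge.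

Energies and bond orders come next. For these, energies are given in electronic energy at B3LYP-D3(BJ)/def2-SVP in the gas phase and a barrier is counted from the complex of the two partners, unless something else is named. By bond order is meant the Wiberg bond order in the IAO basis, by charge the IAO charge. The atoms to watch along the path are C6 with C2 and N4 with C5. 25% into the stretch of the path in which the bonds change, the electronic energy at B3LYP-D3(BJ)/def2-SVP in the gas phase stands at 7.9 kcal/mol above the complex of the two partners; C6-C2 is 2.41 Å long (bond order 0.20), N4-C5 is 2.49 Å long (0.13).

Where does the transition state lie? The transition state is reached at 36% of the stretch of the path in which the bonds change. How high does it stand? The calculation puts the climb at a 9.1 kcal/mol barrier at B3LYP-D3(BJ)/def2-SVP in the gas phase, in electronic energy, above the complex of the two partners. Beside it stands a 12.8 kcal/mol barrier at ωB97M-V/def2-TZVP//B3LYP-D3(BJ)/def2-SVP in the gas phase, in electronic energy, above the complex of the two partners. The transition state has the exo shape, with the methoxy group as the reference group. How far have the two forming bonds changed there? At the transition state the two forming bonds stand, on average, at 29% of their change in bond order; under 40% counts as early and over 60% as late, so it is early; the per cent of the stretch measures something else, the place on the way.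

Do C6-C2 and N4-C5 change together or one after the other? Along the path N4-C5 lags behind C6-C2. At what point of the stretch does each reach the middle of its change? C6-C2 is half changed at 43% of the stretch of the path in which the bonds change, and N4-C5 is half changed at 63% of that stretch. The path has a single stage.

The next atoms to read are once more C6, C2, N4 and C5. 100% into the stretch of the path in which the bonds change, the electronic energy at B3LYP-D3(BJ)/def2-SVP in the gas phase stands at 29.2 kcal/mol below the complex of the two partners; C6-C2 is 1.54 Å long (bond order 0.99), N4-C5 is 1.58 Å long (0.87). From the point at 100% of that stretch the energy has 10.1 kcal/mol yet to fall to the minimum at the product end of the path. The calculation gives a reaction energy of -39.3 kcal/mol at B3LYP-D3(BJ)/def2-SVP in the gas phase, in electronic energy, between the minima at the two ends of the path.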